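An acetyl group and a methyl group on one nitrogen, a methyl group on the central carbon, and a nitrophenyl ring on the other nitrogen surround the reacting atoms in `C[C:4](=O)[N:2](C)/[C:8](C)=[N:5]/c1cccc([N+](=O)[O-])c1>>C[C:4](=O)[N:5](c1cccc([N+](=O)[O-])c1)/[C:8](C)=[N:2]/C`. The step drawn here, read from left to right, is a 1,3-shift of an acyl group between the two nitrogens of an amidine.

Take the reactant atom by atom. N2 carries three single bonds: one to a methyl group, one to the acetyl carbon C4 and one to C8. C4 is a carbonyl carbon; besides N2 it holds its oxygen and a methyl group. C8 is the central carbon of the amidine: it bears a methyl group, a single bond to N2 and a double bond to N5. N5 has two partners, C8 and the aryl ring, and carries no acyl group. That ring is a benzene ring with a nitro group meta to the carbon that bears N5; the formal charges of the drawing stand in that nitro group, on the left and on the right alike. N2 and N5 are both bonded to C8, so the acetyl carbon C4 stands three bonds from N5 in the reactant.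

Four bonds change, all among the atoms C4, N2, C8 and N5. C4-N2 breaks. C4-N5 forms. N2-C8 rises to a double bond, and C8-N5 drops to a single bond. In the product, N5 is the acylated nitrogen: it holds the acetyl group, the aryl ring and a single bond to C8, while N2 holds its methyl group and a double bond to C8.

In this class one molecule passes through the saddle point; level, geometries and harmonic frequencies: B3LYP-D3(BJ)/def2-SVP, gas phase; both barriers count from the reactant at its lowest located minimum. Vibrations keep half a quantum each even at absolute zero: the zero-point energy; its change on the way to the saddle point goes into the barrier. In electronic energy 29.8 kcal/mol, with zero-point energy 28.0 kcal/mol: this reaction's correction comes to -1.8 kcal/mol. 59 reactions counted for the class: a median correction of -1.7 kcal/mol, four in five between -2.0 kcal/mol and -1.4 kcal/mol. Taking 1.7 kcal/mol off the electronic barrier of each of these reactions gave the one with zero-point energy to within 0.3 kcal/mol in at least four cases in five: the margin to keep. What the median correction gives here, 28.1 kcal/mol, misses the computed 28.0 kcal/mol by 0.1 kcal/mol: inside the margin.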